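`C[C:9]1(C)NC(O)(O)[C:8]1=O.[OH2:5]`

C9-H5 and C8-O5 have to be made, O5-H5 and C9-C8 have to be broken, and the reaction that asks for these four changes is `C[C:9]1(C)NC(O)(O)[C:8]1=O.[OH2:5]>>C[CH:9](C)NC(O)(O)[C:8](=O)[OH:5]`. The steps classed with this one are steps that start from two molecules, taken from a public data set and computed anew; they share one pattern of bonds with it: a carbon-hydrogen bond forms, a carbon-oxygen bond forms, a carbon-carbon bond breaks and a hydrogen-oxygen bond breaks. Of a structure only the changing bonds, and which of them have an atom in common, decide on membership; 10 non-hydrogen atoms is the largest member's size.

What are the two molecules? The larger one, `C[C:9]1(C)NC(O)(O)[C:8]1=O`, holds a ring of four atoms: C9, the ring nitrogen, a carbon bearing two hydroxyl groups, and C8, which is bonded back to C9. The other, `[OH2:5]`, is one water molecule, with O5 bonded to H5 and to one further hydrogen.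

What stands at the reacting atoms of the ring? C9 bears two methyl groups and is bonded to the ring nitrogen and to C8; it carries no hydrogen. C8 is a ketone carbon: it has a doubly bonded oxygen, and its two single bonds run to C9 and to the carbon with the two hydroxyl groups. The ring nitrogen bears one hydrogen.

How does the water molecule meet the ring? It adds across the ring bond C9-C8: H5 ends on C9, and O5, with its remaining hydrogen, ends on C8. At the saddle point the reacting atoms C9, H5, O5 and C8 form a ring of four atoms.

What is new in the product? The product `C[CH:9](C)NC(O)(O)[C:8](=O)[OH:5]` is an open chain. C9 now bears the former H5, and C8 is the carbon of a carboxylic acid group, with O5 as its hydroxyl oxygen.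

The two barriers are taken from the separated molecules; one level serves throughout, B3LYP-D3(BJ)/def2-SVP, for geometries and harmonic frequencies too; free energies are for ideal gases at 1 atm each, 298.15 K; in this class two molecules meet at the saddle point. From electronic to Gibbs free energy a barrier adds three changes: zero-point energy, thermal enthalpy, and entropy times minus the temperature. In electronic energy the barrier is 45.8 kcal/mol, in free energy 55.4 kcal/mol: this step's correction comes to +9.6 kcal/mol. The entropy term alone comes to +11.6 kcal/mol: at the saddle point two molecules move as one unit, and free motion has turned into vibration. +7.8 kcal/mol is the median correction over 66 of the class's steps, and +6.5 kcal/mol to +9.8 kcal/mol holds four in five of them; the step told here lies inside that range. A margin of 2.0 kcal/mol around the electronic barrier plus 7.8 kcal/mol took in at least four in five of these steps: keep it for a further step. Here: 53.6 kcal/mol by the sum, 55.4 kcal/mol by the calculation: 1.8 kcal/mol apart, inside the margin. This step's electronic barrier is better taken from ωB97M-V/def2-TZVP, which on the same geometries gives 55.5 kcal/mol.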